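The reactant `CC(C)O[c:6]1[cH:4][cH:2][c:11]([O:5][CH2:13][CH:9]=[CH2:3])[cH:7][cH:8]1` carries an allyl chain on oxygen and an isopropoxy group on the opposite side of a six-membered ring. O5 stands on the ring carbon C11 and links it to C13, the carbon of the chain bound to oxygen. C9 and C3 are the alkene carbons of the chain, and C3 is a bare methylene end. C2, next to C11, bears one hydrogen and no other group. C7, on the other side of C11, likewise bears one hydrogen, but the step as drawn goes to C2. The isopropoxy group sits on C6, three ring bonds from C11 and two from C2, so it stands on none of the atoms that change partners.

The step as drawn is `CC(C)O[c:6]1[cH:4][cH:2][c:11]([O:5][CH2:13][CH:9]=[CH2:3])[cH:7][cH:8]1>>CC(C)O[C:6]1=[CH:4][C@H:2]([CH2:3][CH:9]=[CH2:13])[C:11](=[O:5])[CH:7]=[CH:8]1`. C2-C3 forms and O5-C13 breaks. C11-O5 rises to a double bond, C13-C9 rises to a double bond and C9-C3 drops to a single bond, which moves the alkene of the chain to its other end. C2 takes on the chain and keeps its hydrogen, and the ring of the product `C=CC[C@H]1C=C(OC(C)C)C=CC1=O` is no longer a benzene ring but a dienone.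

Two paths connect these structures, and the bonds that change are the same on both. They go by the names chair and boat. At the saddle point, the six atoms of the ring in which the bonds form and break lie roughly as in the chair form of cyclohexane on the one path and as in its boat form on the other.

The forecaster reasoned that the chair would keep the allyl fragment staggered against the ring fragment. It reasoned that the boat would eclipse the two fragments and place C9 above C11, with repulsion between filled orbitals raising the energy. The forecaster reasoned that the isopropoxy group would affect both transition states equally. The forecaster expected that the rigid ring would keep the chair from puckering as deeply as in an acyclic system. The forecaster expected that the chair path would have the lower barrier, and it guessed a size for the gap.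

Unless something else is named, barriers are counted from the reactant at its lowest located minimum and given in electronic energy, in the gas phase, at ωB97M-V/def2-TZVP//B3LYP-D3(BJ)/def2-SVP. The blind forecast that the chair path would have the lower barrier holds: the barrier in electronic energy above the reactant at its lowest located minimum at ωB97M-V/def2-TZVP//B3LYP-D3(BJ)/def2-SVP in the gas phase on the chair path, 38.9 kcal/mol, is lower than that on the boat path, 44.0 kcal/mol. On the size of the gap, the blind forecast of 4.0 kcal/mol for the gap by which the chair path would lie below the other, both barriers taken in electronic energy above the reactant at its lowest located minimum at ωB97M-V/def2-TZVP//B3LYP-D3(BJ)/def2-SVP in the gas phase, came out 1.1 kcal/mol too small, which counts as a hit. As a difference between the two saddle points, the barrier in electronic energy above the reactant at its lowest located minimum at ωB97M-V/def2-TZVP//B3LYP-D3(BJ)/def2-SVP in the gas phase of the chair path lies 5.1 kcal/mol below that of the boat path. The chair path is favoured over the boat path, of the paths computed.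

At the end of both paths stands the dienone, and the reaction energy in electronic energy between the reactant and the product, each at its lowest located minimum at ωB97M-V/def2-TZVP//B3LYP-D3(BJ)/def2-SVP in the gas phase on the boat path, 6.1 kcal/mol, and that on the chair path, 6.1 kcal/mol, are about the same.

The saddle points themselves come next. For what is said of them here, charges are IAO charges and bond orders are Wiberg bond orders in the IAO basis, at B3LYP-D3(BJ)/def2-SVP. The transition state is central in both paths. The two paths are about the same in the mean share of their change in bond order that the two forming and breaking bonds have made, the charge on C2, the charge on O5, the charge on C13 and the charge on C3, all at the transition state.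

On the timing of the two drawn bonds, the synchronicity at the chair transition state, 0.70, is larger than that at the boat transition state, 0.63. Bond by bond, at the chair transition state, C2-C3 is less advanced than O5-C13, and at the boat transition state, O5-C13 is further along than C2-C3.

The barriers can also be read at the geometry's own level: the barrier in electronic energy above the reactant at its lowest located minimum at B3LYP-D3(BJ)/def2-SVP in the gas phase on the boat path, 36.5 kcal/mol, is higher than that on the chair path, 32.9 kcal/mol.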